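What has to be made and broken to turn the two molecules of `N#C[C:3]#[N+:8][O-:6].C[C:1](C)=[CH:4]Cl>>C[C:1]1(C)[C:3](C#N)=[N:8][O:6][C@@H:4]1Cl` into the product?

Two new bonds have to be made, C3-C1 and O6-C4, and none of the drawn bonds breaks, while C1-C4 drops to a single bond and C3-N8, triple on the left, is drawn double on the right. As drawn, from left to right, this step is a 1,3-dipolar cycloaddition of a nitrile oxide to an alkene. On the left stands the nitrile oxide, a chain of C3, N8 and O6 with a formal positive charge on N8 and a formal negative charge on O6. Its C3 carries a cyano group. The alkene has C1 and C4 as its double-bonded carbons. C1 bears two methyl groups, and C4 bears one hydrogen and one chlorine. On the right stands one neutral molecule with a ring of five atoms, running C1, C3, N8, O6, C4 and back to C1. The drawing shows no formal charge on N8 or O6 there. C1 now has four carbon neighbours: the two methyl groups, C3 and C4. C4 holds chlorine, hydrogen, O6 and C1, and the drawing fixes its configuration. The cyano group stands on the ring at C3.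

The two levels differ in how the energy is computed, not in the structures: the geometries are those of B3LYP-D3(BJ)/def2-SVP; reaction energies are differences between the separate, relaxed molecules of the two sides; the energies are electronic, in the gas phase. This step's reaction energy reads -33.3 kcal/mol at B3LYP/def2-SVP and -41.0 kcal/mol at B3LYP-D3(BJ)/def2-SVP, a shift of -7.7 kcal/mol. For this class (1,539 counted steps), the same change of level shifts the reaction energy by -7.3 kcal/mol in the median, by -8.8 kcal/mol to -5.9 kcal/mol in eight of ten; this step, one of those counted, lies inside that span. For a further step in this class, its reaction energy at B3LYP/def2-SVP less 7.3 kcal/mol stands for the one at B3LYP-D3(BJ)/def2-SVP, give or take 1.5 kcal/mol, as far as that span reaches from the median; what the margin covers is the shift's spread among the counted steps, not the error of either level. On this step: -33.3 kcal/mol less 7.3 kcal/mol gives -40.6 kcal/mol, where B3LYP-D3(BJ)/def2-SVP gives -41.0 kcal/mol; the difference, 0.4 kcal/mol, is inside the margin. On the same geometries the more reliable ωB97M-V/def2-TZVP gives this step a reaction energy of -52.0 kcal/mol.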